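Bonds to make and break in `O=C1CC[N+:9](=[CH2:8])[N-:6]1.CC(=O)N[CH:4]=[CH2:2]>>CC(=O)N[C@H:4]1[CH2:8][N:9]2CCC(=O)[N:6]2[CH2:2]1`: C8-C4 and N6-C2 form, C8-N9 drops to a single bond, and C4-C2 drops to a single bond. Now the drawing itself, one molecule at a time. `[CH2:8]=[N+:9]1CCC(=O)[N-:6]1` is a five-membered ring. Its positive charge is drawn on N9 and its negative charge on N6, the two nitrogens are bonded to each other, C8 is the methylene end hanging off N9, and the carbonyl carbon is the ring neighbour of N6. `[CH2:2]=[CH:4]NC(C)=O` carries the acetamido group on C4, and C2 is the unsubstituted methylene end of the alkene.

The fork lies in which atom pairs with which. `O=C1CC[N+:9](=[CH2:8])[N-:6]1.CC(=O)N[CH:4]=[CH2:2]>>CC(=O)N[C@H:4]1[N:6]2C(=O)CC[N:9]2[CH2:8][CH2:2]1` has the other pairing: here C8-C2 and N6-C4 form. In this pairing C8-N9 drops to a single bond and C2-C4 drops to a single bond. So the substituted carbon C4 ends up bonded to C8 in one pairing and to N6 in the other, and the paths go by those names: substituted carbon at carbon and substituted carbon at nitrogen. Each pairing comes with an endo and an exo transition state, and that gives four paths from one pair of starting molecules. The carbon pairing ends in `CC(=O)N[C@H:4]1[CH2:8][N:9]2CCC(=O)[N:6]2[CH2:2]1` on its exo path and `CC(=O)N[C@@H:4]1[CH2:8][N:9]2CCC(=O)[N:6]2[CH2:2]1` on its endo path, two drawings that are mirror images; the configuration drawn at C4 is arbitrary, since each path gives both enantiomers. The nitrogen pairing ends in `CC(=O)N[C@@H]1CCN2CCC(=O)N12` on both of its paths.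

Open questions, then. How far has each new bond come at each transition state? What barrier does each path have? Do the endo and exo members of a pairing differ? Where does the charge on N6 stand on each path?

Terms for what comes next: by bond order is meant the Wiberg bond order in the IAO basis, by charge the IAO charge, at B3LYP-D3(BJ)/def2-SVP.

Start with the carbon pairing. The optimised saddle point has C8-C4 at 2.13 Å and N6-C2 at 2.16 Å at the transition state of the exo substituted carbon at carbon path, and the transition state of the exo substituted carbon at carbon path is central. Its endo partner comes out with C8-C4 at 2.12 Å and N6-C2 at 2.17 Å at the transition state of the endo substituted carbon at carbon path, and the transition state of the endo substituted carbon at carbon path is early.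

Over to the nitrogen pairing, where the new bonds are the other two. The endo structure has C8-C2 at 2.09 Å and N6-C4 at 2.45 Å at the transition state of the endo substituted carbon at nitrogen path. Which of the two new bonds has come further there? In the calculation, at the transition state of the endo substituted carbon at nitrogen path, C8-C2 is further along than N6-C4, and the transition state of the endo substituted carbon at nitrogen path is early. The exo structure has C8-C2 at 2.11 Å and N6-C4 at 2.38 Å at the transition state of the exo substituted carbon at nitrogen path. Same question for this one: at the transition state of the exo substituted carbon at nitrogen path, N6-C4 is less advanced than C8-C2, and the transition state of the exo substituted carbon at nitrogen path is early.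

Now the energies: unless something else is named, an energy here is an electronic energy at ωB97M-V/def2-TZVP on geometries from B3LYP-D3(BJ)/def2-SVP in the gas phase and a barrier is counted from the separated molecules. In rising order of the barrier in electronic energy above the separated molecules at ωB97M-V/def2-TZVP//B3LYP-D3(BJ)/def2-SVP in the gas phase: the endo substituted carbon at nitrogen path, 4.6 kcal/mol; the exo substituted carbon at nitrogen path, 6.1 kcal/mol; the endo substituted carbon at carbon path, 11.6 kcal/mol, and the exo substituted carbon at carbon path, 11.6 kcal/mol, about the same. Setting the two endo paths side by side, the barrier in electronic energy above the separated molecules at ωB97M-V/def2-TZVP//B3LYP-D3(BJ)/def2-SVP in the gas phase of the endo substituted carbon at nitrogen path lies 7.0 kcal/mol below that of the endo substituted carbon at carbon path. Across the pairings, the barrier in electronic energy above the separated molecules at ωB97M-V/def2-TZVP//B3LYP-D3(BJ)/def2-SVP in the gas phase of the exo substituted carbon at carbon path lies 7.0 kcal/mol above that of the endo substituted carbon at nitrogen path. The series as a whole spans a range of 7.0 kcal/mol between the lowest and the highest value of the barrier in electronic energy above the separated molecules at ωB97M-V/def2-TZVP//B3LYP-D3(BJ)/def2-SVP in the gas phase in the series. Inside the nitrogen pairing, the barrier in electronic energy above the separated molecules at ωB97M-V/def2-TZVP//B3LYP-D3(BJ)/def2-SVP in the gas phase of the exo substituted carbon at nitrogen path lies 1.5 kcal/mol above that of the endo substituted carbon at nitrogen path, and the endo substituted carbon at nitrogen path is favoured over the exo substituted carbon at nitrogen path, of the paths computed.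

Each path also carries a second barrier value, worth keeping in these notes. The second set starts with a barrier on the endo substituted carbon at nitrogen path of -2.4 kcal/mol in electronic energy above the separated molecules at B3LYP-D3(BJ)/def2-SVP in the gas phase. Next to it stands a barrier on the exo substituted carbon at nitrogen path of 0.9 kcal/mol in electronic energy above the separated molecules at B3LYP-D3(BJ)/def2-SVP in the gas phase. Then comes a barrier on the endo substituted carbon at carbon path of 7.6 kcal/mol in electronic energy above the separated molecules at B3LYP-D3(BJ)/def2-SVP in the gas phase. Then comes a barrier on the exo substituted carbon at carbon path of 8.2 kcal/mol in electronic energy above the separated molecules at B3LYP-D3(BJ)/def2-SVP in the gas phase.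

And at the product end of the paths? In rising order of the reaction energy in electronic energy between the separate, relaxed molecules of the two sides at ωB97M-V/def2-TZVP//B3LYP-D3(BJ)/def2-SVP in the gas phase: the endo substituted carbon at nitrogen path, -43.1 kcal/mol, and the exo substituted carbon at nitrogen path, -43.1 kcal/mol, and the exo substituted carbon at carbon path, -42.5 kcal/mol, and the endo substituted carbon at carbon path, -42.4 kcal/mol, about the same. The small gap between the two values for the carbon pairing can only come from the conformers computed.

That leaves the charges at the transition states, with the alkene carbons to begin. The carbon pairing has C4 with a charge of -0.08 e at the transition state of the exo substituted carbon at carbon path and C2 with a charge of -0.26 e. Its endo partner shows C4 with a charge of -0.08 e at the transition state of the endo substituted carbon at carbon path and C2 with a charge of -0.26 e. The nitrogen pairing has C2 with a charge of -0.34 e at the transition state of the endo substituted carbon at nitrogen path and C4 with a charge of 0.00 e. Its exo partner shows C2 with a charge of -0.34 e at the transition state of the exo substituted carbon at nitrogen path and C4 with a charge of 0.01 e. Then the ring nitrogen that carries the drawn negative charge, N6, which takes a new bond on every path: in rising order of the charge on N6 at the transition state: the endo substituted carbon at nitrogen path, -0.34 e, and the exo substituted carbon at nitrogen path, -0.34 e, about the same; the endo substituted carbon at carbon path, -0.28 e, and the exo substituted carbon at carbon path, -0.28 e, about the same. Does the charge on N6 go along with the barrier here? Among the four paths, in every pair that differs in both, the lower barrier in electronic energy above the separated molecules at ωB97M-V/def2-TZVP//B3LYP-D3(BJ)/def2-SVP in the gas phase goes with the more negative charge on N6 at the transition state; in one further pair the barrier differs though that charge does not.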